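On seeing `[CH:1]#[C:3][C@@H:9]([O:7][CH:8]=[CH2:6])c1cccc([N+](=O)[O-])c1` beside `O=CCC=C=Cc1cccc([N+](=O)[O-])c1`, the forecaster pictured a single cyclic rearrangement with no intermediate. It reasoned that bond-making and bond-breaking would go through one cyclic transition state.

What do the drawn structures themselves say? C9 carries the nitrophenyl ring, the alkyne carbon C3 and the ether oxygen O7. O7 is bonded to C8, and C8 is doubly bonded to the methylene end C6. In the product C6-C1 is a new bond, and O7-C9 is lost. C8-O7 rises to a double bond, which gives the aldehyde. C9-C3 rises to a double bond, and with C1 it makes up the allene. C1-C3 drops from a triple to a double bond, and C6-C8 drops to a single bond. The reacting atoms C9, O7, C8, C6, C1 and C3 close a ring of six atoms at the transition state.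

How high would the climb be? The forecaster reasoned that the cost would lie in stretching the carbon-oxygen bond and in rehybridizing the terminal alkyne carbon. It expected the new carbon-carbon bond and the carbonyl group to pay some of this back. The forecaster thought that the aryl group on C9 would help by taking up partial positive character, and that the nitro group would blunt that help. It also expected the cyclic arrangement of a flexible chain to add a cost in free energy.

How would the two bonds look at the top? The forecaster expected the forming bond to stay long, joining an alkene terminus to an alkyne terminus. The breaking bond was expected to be stretched with benzylic help. The forecaster judged that the bond orders would be evenly exchanged, so that the transition state should be central.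

Geometry comes next. The optimised saddle point has C6-C1 measuring 2.42 Å at the transition state, against C6-C1 measuring 1.51 Å at the product end of the path. On this distance, the blind forecast of 2.25 Å for C6-C1 at the transition state came out 0.17 Å too short.

The ether bond starts out as O7-C9 measuring 1.42 Å at the reactant end of the path, and the saddle point shows O7-C9 measuring 1.88 Å at the transition state. The forecast of 2.00 Å for O7-C9 came out 0.12 Å too long, which counts as a hit.

What does the passage cost? A convention applies here: unless something else is named, an energy here is a free energy (harmonic, 1 atm) at ωB97M-V/def2-TZVP on geometries from B3LYP-D3(BJ)/def2-SVP in the gas phase, and a barrier is counted from the reactant at its lowest located minimum. The calculation gives a 28.7 kcal/mol barrier in free energy (harmonic, 1 atm) above the reactant at its lowest located minimum at ωB97M-V/def2-TZVP//B3LYP-D3(BJ)/def2-SVP in the gas phase. For the height of the climb, the blind forecast of 30.0 kcal/mol for the barrier in free energy (harmonic, 1 atm) above the reactant at its lowest located minimum at ωB97M-V/def2-TZVP//B3LYP-D3(BJ)/def2-SVP in the gas phase came out 1.3 kcal/mol too high, which counts as a hit.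

How far have the bonds come at that point? A word on the measure: bond orders are Wiberg bond orders in the IAO basis and charges are IAO charges, at B3LYP-D3(BJ)/def2-SVP. In the calculation, C6-C1 has made 23% of its change in bond order at the transition state, and O7-C9 has made 52% of its change in bond order. Over the pair, the two forming and breaking bonds have made 37% of their change in bond order on average. As to where the saddle point lies on the path, the blind forecast that the transition state would be central does not hold: the saddle point is early.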